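`C[C:8]#[N+:1][CH-:10]/[C:7](C)=[C:5](/CC#N)[CH3:6]`

Two bonds are at stake in this step, H6-C6 and H6-C8: `C[C:8]#[N+:1][CH-:10]/[C:7](C)=[C:5](/CC#N)[CH3:6]>>C/[CH:8]=[N:1]/[CH:10]=[C:7](/C)[C:5](CC#N)=[CH2:6]`.

What can be read from the drawing alone? H6-C6 breaks and H6-C8 forms, which takes H6 from the methyl carbon C6 to the nitrile carbon C8. Along the chain stand six atoms, C6, C5, C7, C10, N1 and C8, with a cyanomethyl group on C5 and one methyl group each on C7 and C8. The drawing also asks for more than the move of H6: C6-C5 rises to a double bond, C5-C7 drops to a single bond, C7-C10 rises to a double bond and N1-C8 drops from a triple to a double bond. On the left, N1 carries a positive formal charge and C10 a negative one; the product is drawn with neither. The step drawn here, read from left to right, is a [1,6] shift of hydrogen from a methyl group, cis to the dipole on the far carbon of the vinyl group, to the nitrile carbon of a C-vinyl nitrile ylide, giving a 2-azatriene.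

A sceptic asks where any energy for this step comes from. The saddle point and the minima on both sides were optimised at B3LYP-D3(BJ)/def2-SVP, and each further level named here is a single point on those structures. The level is B3LYP-D3(BJ)/def2-SVP in the gas phase, the energies are given in electronic energy and a barrier is counted from the reactant at its lowest located minimum, unless something else is named. What remains open? How far does the barrier differ from level to level, how high is it at each, and where does the product lie?

The shifts have to be known ahead of the barriers. Begin with the two levels whose names start like that of the geometry's own level. Set against B3LYP-D3(BJ)/def2-SVP, B3LYP/6-31G(d)//B3LYP-D3(BJ)/def2-SVP raises the barrier, counted from the reactant at its lowest located minimum, by 2.5 kcal/mol; both barriers are in electronic energy in the gas phase. What does the second of these two do? Set against B3LYP-D3(BJ)/def2-SVP, B3LYP-D3(BJ)/def2-TZVP//B3LYP-D3(BJ)/def2-SVP raises the barrier, counted from the reactant at its lowest located minimum, by 1.3 kcal/mol; both barriers are in electronic energy in the gas phase.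

Now come three levels whose names start differently. Set against B3LYP-D3(BJ)/def2-SVP, M06-2X/def2-TZVP//B3LYP-D3(BJ)/def2-SVP raises the barrier, counted from the reactant at its lowest located minimum, by 3.6 kcal/mol; both barriers are in electronic energy in the gas phase. The next of them keeps the basis set of the geometry's own level. Set against B3LYP-D3(BJ)/def2-SVP, PBE0-D3(BJ)/def2-SVP//B3LYP-D3(BJ)/def2-SVP lowers the barrier, counted from the reactant at its lowest located minimum, by 1.6 kcal/mol; both barriers are in electronic energy in the gas phase. One level remains to be checked. Set against B3LYP-D3(BJ)/def2-SVP, ωB97X-D/def2-TZVP//B3LYP-D3(BJ)/def2-SVP raises the barrier, counted from the reactant at its lowest located minimum, by 1.9 kcal/mol; both barriers are in electronic energy in the gas phase.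

With the shifts in hand, what are the barriers themselves, in the same order of levels? One set of structures, the saddle point and the minima on both sides as optimised at B3LYP-D3(BJ)/def2-SVP, gives a barrier in electronic energy above the reactant at its lowest located minimum in the gas phase of 11.2 kcal/mol at B3LYP-D3(BJ)/def2-SVP, 13.7 kcal/mol at B3LYP/6-31G(d), 12.5 kcal/mol at B3LYP-D3(BJ)/def2-TZVP, 14.8 kcal/mol at M06-2X/def2-TZVP, 9.6 kcal/mol at PBE0-D3(BJ)/def2-SVP and 13.1 kcal/mol at ωB97X-D/def2-TZVP.

And the product, once H6 has arrived on C8? For the geometry's own level, the calculation places the step at a reaction energy that comes to -24.5 kcal/mol between the reactant and the product, each at its lowest located minimum, in electronic energy at B3LYP-D3(BJ)/def2-SVP in the gas phase. The two levels with the familiar start to their names bring a reaction energy that comes to -25.6 kcal/mol between the reactant and the product, each at its lowest located minimum, in electronic energy at B3LYP/6-31G(d)//B3LYP-D3(BJ)/def2-SVP in the gas phase and a reaction energy that comes to -25.3 kcal/mol between the reactant and the product, each at its lowest located minimum, in electronic energy at B3LYP-D3(BJ)/def2-TZVP//B3LYP-D3(BJ)/def2-SVP in the gas phase. The next two levels in the order bring a reaction energy that comes to -28.0 kcal/mol between the reactant and the product, each at its lowest located minimum, in electronic energy at M06-2X/def2-TZVP//B3LYP-D3(BJ)/def2-SVP in the gas phase and a reaction energy that comes to -24.4 kcal/mol between the reactant and the product, each at its lowest located minimum, in electronic energy at PBE0-D3(BJ)/def2-SVP//B3LYP-D3(BJ)/def2-SVP in the gas phase. The remaining level closes the check with a reaction energy that comes to -27.0 kcal/mol between the reactant and the product, each at its lowest located minimum, in electronic energy at ωB97X-D/def2-TZVP//B3LYP-D3(BJ)/def2-SVP in the gas phase.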